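`CN(C)C(=O)c1ccc(-[c:6]2[n:4][n:1][n:7](C)[n:2]2)o1`

Note to self: start from the drawing. The five-membered ring holds one carbon and four nitrogens, and it runs C6, N4, N1, N7, N2 and back to C6. C6 carries a furan ring through the furan carbon next to its oxygen. The other carbon next to that oxygen carries the dimethylamide group. N7 carries the methyl group, while N4, N1 and N2 carry no substituent.

The reaction as drawn: `CN(C)C(=O)c1ccc(-[c:6]2[n:4][n:1][n:7](C)[n:2]2)o1>>CN(C)C(=O)c1ccc([C:6]#[N+:2][N-:7]C)o1.[N:4]#[N:1]`.

The step drawn here, read from left to right, is a loss of dinitrogen from a 2,5-disubstituted tetrazole to a nitrile imine.

Two ring bonds break, C6-N4 and N7-N1. In the drawn products N4 and N1 share a triple bond and leave as dinitrogen. C6 and N2 share a triple bond in the other fragment, where N2 has a positive formal charge and N7 a negative one.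

The forecaster reasoned that the cost would lie in giving up the stabilisation of the ring and in reaching a stretched geometry with both bonds partly gone. It argued that the stability of the departing dinitrogen would stand against that cost. The forecaster reasoned that N7-N1 would stretch first because a nitrogen-nitrogen single bond should be weak. C6-N4 should lag because its double-bond character and the group on C6 should hold it back. The forecaster assumed that the step would be roughly balanced in energy and would need reorganisation on both sides, so the transition state should sit about midway. The forecaster pictured one continuous motion through a single saddle, with no intermediate.

Now the path, and the conventions for it: energies are given in electronic energy at B3LYP-D3(BJ)/def2-SVP in the gas phase, unless something else is named, and a barrier is counted from the minimum at the reactant end of the path. For the bonds, the charges are IAO charges and the bond orders are of Wiberg's kind, in the IAO basis.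

The two bonds to watch are C6-N4 and N7-N1: 4% into the stretch of the path in which the bonds change, the electronic energy at B3LYP-D3(BJ)/def2-SVP in the gas phase stands at 10.8 kcal/mol above the minimum at the reactant end of the path; C6-N4 is 1.38 Å long (bond order 1.25), N7-N1 is 1.46 Å long (1.15).

On the sequence of the two breaking bonds: the blind forecast that N7-N1 would change before C6-N4 along the path stays open: the calculation does not settle it.

Where does the transition state lie? The transition state lies at 54% of the stretch of the path in which the bonds change.

The blind forecast that the transition state would be central does not hold: the two breaking bonds have made 67% of their change in bond order at the transition state, on average: by that measure (under 40% early, over 60% late) it is late; where it lies on the way, in per cent of the stretch, is another measure.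

Shape of the path: the blind forecast that the path would run in one stage holds: the path has a single stage.

How high is the saddle? The calculation gives a barrier in electronic energy above the minimum at the reactant end of the path at ωB97M-V/def2-TZVP//B3LYP-D3(BJ)/def2-SVP in the gas phase that comes to 52.0 kcal/mol. Beside it stands a barrier in electronic energy above the minimum at the reactant end of the path at B3LYP-D3(BJ)/def2-SVP in the gas phase that comes to 44.0 kcal/mol.

The blind forecast of 40.0 kcal/mol for the barrier in electronic energy above the minimum at the reactant end of the path at B3LYP-D3(BJ)/def2-SVP in the gas phase was 4.0 kcal/mol too low.

Then C6-N4 and N7-N1 once more: 76% into the stretch of the path in which the bonds change, the electronic energy at B3LYP-D3(BJ)/def2-SVP in the gas phase stands at 37.9 kcal/mol above the minimum at the reactant end of the path; C6-N4 is 2.14 Å long (bond order 0.19), N7-N1 is 2.32 Å long (0.16).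

At 76% of that stretch the path is not yet at its end: the energy there lies 15.9 kcal/mol above the minimum at the product end of the path.

The step has a reaction energy in electronic energy between the minima at the two ends of the path at B3LYP-D3(BJ)/def2-SVP in the gas phase that comes to 22.0 kcal/mol. In electronic energy at this level, the step is more uphill than the rough balance that the forecaster assumed.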